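`CNC(=O)/[CH:4]=[CH:5]/[O:9][CH2:3][CH:6]=[CH2:7]`

The ring in which the bonds change has six members: C4, C5, O9, C3, C6 and C7. In the reactant `CNC(=O)/[CH:4]=[CH:5]/[O:9][CH2:3][CH:6]=[CH2:7]` five of the six links in this ring are already drawn as bonds. The allyl group hangs on O9 through C3, and the enol ether carbon C5 is doubly bonded to C4, which carries the methylamide group. To reach `CNC(=O)[C@@H:4]([CH2:7][CH:6]=[CH2:3])[CH:5]=[O:9]`, C4-C7 forms and O9-C3 breaks. Around them, C5-O9 rises to a double bond, C3-C6 rises to a double bond, C4-C5 drops to a single bond, and C6-C7 drops to a single bond. The product is an aldehyde with the allyl group on C4, now a stereocentre. At the saddle point the six reacting atoms form a ring in a chair shape, with the amide carbonyl group s-cis to the reacting C4-C5 double bond.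

How high does this saddle point lie, and from which starting point is the height counted? How does the answer depend on the level, and on the medium?

A convention is needed before any energy is quoted: the level is ωB97M-V/def2-TZVP//B3LYP-D3(BJ)/def2-SVP in the gas phase and the energies are given in electronic energy, unless something else is named; a barrier is counted from the reactant at its lowest located minimum. Under it the rearrangement has a barrier of 33.0 kcal/mol in electronic energy above the reactant at its lowest located minimum at ωB97M-V/def2-TZVP//B3LYP-D3(BJ)/def2-SVP in the gas phase. A second starting point is the minimum to which the path itself leads back, and from there the calculation gives a barrier of 32.1 kcal/mol in electronic energy above the minimum at the reactant end of the path at ωB97M-V/def2-TZVP//B3LYP-D3(BJ)/def2-SVP in the gas phase.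

Next comes the level, with the geometries kept fixed: keeping the structures of the saddle point and of the minima on both sides as B3LYP-D3(BJ)/def2-SVP gave them, the barrier in electronic energy above the reactant at its lowest located minimum in the gas phase is 28.4 kcal/mol at B3LYP-D3(BJ)/def2-SVP, 29.9 kcal/mol at B3LYP/6-31G(d), 35.1 kcal/mol at ωB97X-D/def2-SVP and 33.0 kcal/mol at ωB97M-V/def2-TZVP. Set against the geometry's own level, in electronic energy in the gas phase, the change from B3LYP-D3(BJ)/def2-SVP to B3LYP/6-31G(d)//B3LYP-D3(BJ)/def2-SVP raises the barrier, counted from the reactant at its lowest located minimum, by 1.4 kcal/mol. Likewise, in electronic energy in the gas phase, the change from B3LYP-D3(BJ)/def2-SVP to ωB97X-D/def2-SVP//B3LYP-D3(BJ)/def2-SVP raises the barrier, counted from the reactant at its lowest located minimum, by 6.7 kcal/mol.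

The medium is treated with four continuum descriptions. For toluene, going from the gas phase to a conductor-like polarizable continuum model of toluene at B3LYP-D3(BJ)/def2-SVP, in electronic energy, moves the barrier, counted from the reactant at its lowest located minimum, by 0.5 kcal/mol, which counts as about the same. With the other model of that solvent, going from the gas phase to the SMD (solvation model based on density) continuum model of toluene at B3LYP-D3(BJ)/def2-SVP, in electronic energy, moves the barrier, counted from the reactant at its lowest located minimum, by 0.5 kcal/mol, which counts as about the same. For acetonitrile, going from the gas phase to a conductor-like polarizable continuum model of acetonitrile at B3LYP-D3(BJ)/def2-SVP, in electronic energy, moves the barrier, counted from the reactant at its lowest located minimum, by 0.8 kcal/mol, which counts as about the same. Finally, going from the gas phase to the SMD (solvation model based on density) continuum model of acetonitrile at B3LYP-D3(BJ)/def2-SVP, in electronic energy, moves the barrier, counted from the reactant at its lowest located minimum, by 0.6 kcal/mol, which counts as about the same.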